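`CC(C)(C)[C:4]1=[CH:3][C@H:2](C)[S:7](=O)(=O)[CH2:5]1`

I start with what hangs on the ring. C4 carries a tert-butyl group. C2 carries a methyl group and one hydrogen, and it is a stereocentre. S7 carries two oxygens and is bonded to both C2 and C5. C3 carries one hydrogen, is bonded to C2 and is joined to C4 by a double bond. C5 is a methylene carbon, bonded to C4 and S7. Counting round, I get a five-membered ring: C2, C3, C4, C5, S7.

Here is the reaction as drawn: `CC(C)(C)[C:4]1=[CH:3][C@H:2](C)[S:7](=O)(=O)[CH2:5]1>>CC(C)(C)[C:4](/[CH:3]=[CH:2]\C)=[CH2:5].O=[S:7]=O`. As drawn, from left to right, this step is a cheletropic loss of sulfur dioxide from a 3-sulfolene to a diene.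

I read both sides and commit to the bond changes. C2-S7 breaks. C5-S7 breaks. C2-C3 rises to a double bond. C4-C5 rises to a double bond. C3-C4 drops to a single bond. S7 leaves with its two oxygens. The tert-butyl group stays on C4, and the methyl group stays on C2.

Now I need a height for this step. The saddle point and the minima on both sides were optimised at B3LYP-D3(BJ)/def2-SVP, and every other level here is a single point on those geometries. Two questions are open. How high is the barrier at each level? How far does the number differ from one level to the next? What follows is electronic energy at B3LYP-D3(BJ)/def2-SVP in the gas phase wherever nothing else is named, with each barrier counted from the reactant at its lowest located minimum.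

I take the shifts ahead of the barriers. The first belongs to the dispersion term: at B3LYP-D3(BJ)/def2-SVP, in electronic energy, the D3(BJ) dispersion term moves the barrier, counted from the reactant at its lowest located minimum, by 0.7 kcal/mol, which counts as about the same. I turn to the remaining level. Going from B3LYP-D3(BJ)/def2-SVP to ωB97X-D/def2-SVP//B3LYP-D3(BJ)/def2-SVP, in electronic energy in the gas phase, raises the barrier, counted from the reactant at its lowest located minimum, by 9.9 kcal/mol.

Now the barriers themselves, in the same order. I begin with the level of the geometries, where the calculation gives a 24.4 kcal/mol barrier in electronic energy above the reactant at its lowest located minimum at B3LYP-D3(BJ)/def2-SVP in the gas phase. Next I write down a 25.2 kcal/mol barrier in electronic energy above the reactant at its lowest located minimum at B3LYP/def2-SVP//B3LYP-D3(BJ)/def2-SVP in the gas phase. The third value I take from the calculation is a 34.3 kcal/mol barrier in electronic energy above the reactant at its lowest located minimum at ωB97X-D/def2-SVP//B3LYP-D3(BJ)/def2-SVP in the gas phase.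

One question remains. Where do the two products lie relative to the ring I started from? For the level of the geometries, I note a 14.4 kcal/mol reaction energy in electronic energy between the separate, relaxed molecules of the two sides at B3LYP-D3(BJ)/def2-SVP in the gas phase. Next I write down a 7.2 kcal/mol reaction energy in electronic energy between the separate, relaxed molecules of the two sides at B3LYP/def2-SVP//B3LYP-D3(BJ)/def2-SVP in the gas phase. The third entry is an 18.1 kcal/mol reaction energy in electronic energy between the separate, relaxed molecules of the two sides at ωB97X-D/def2-SVP//B3LYP-D3(BJ)/def2-SVP in the gas phase.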